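`[CH2:6]=[N+:1]=[N-:2].C[C:8]([N+](=O)[O-])=[CH2:7]>>C[C:8]1([N+](=O)[O-])[CH2:6][N:1]=[N:2][CH2:7]1`

`[CH2:6]=[N+:1]=[N-:2].CC(C)[C:8](C)=[CH2:7]>>CC(C)[C:8]1(C)[CH2:6][N:1]=[N:2][CH2:7]1`

Each of the two reactions drawn here, read from left to right, is a 1,3-dipolar cycloaddition of a diazo compound to an alkene.

The nitro member and the isopropyl member start from the same diazomethane: the methylene carbon C6 is doubly bonded to N1, which carries a formal positive charge, and N1 is doubly bonded to the terminal N2, which carries a formal negative charge. Both alkene partners share a core: the methylene end C7 is doubly bonded to C8, and C8 bears a methyl group. In each reaction two bonds form, C6-C8 and N2-C7, and none breaks; C6-N1 drops to a single bond and C8-C7 drops to a single bond. The one group that is changed stands on C8, an atom that gains a bond: the nitro member has a nitro group there, attached through its nitrogen, and the isopropyl member has an isopropyl group. Each product is a five-membered ring of C6, N1, N2, C7 and C8, with a double bond between N1 and N2 and with C8 carrying the methyl group and the changed group.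

Both members' barriers are counted from the separated molecules; gaps of 1.0 kcal/mol or less are left uncalled; the numbers compared are barriers at B3LYP-D3(BJ)/def2-SVP in the gas phase; one set of geometries, from B3LYP-D3(BJ)/def2-SVP, serves both kinds of energy, and the harmonic frequencies come from there too; the free energies are for 298.15 K, each molecule taken as an ideal gas at 1 atm; two freely moving molecules have become one body at the saddle point, which trades translation and rotation for vibration, and the free energy counts this trade where the electronic energy does not. The nitro member's barrier stands at 9.6 kcal/mol and the isopropyl member's at 15.9 kcal/mol in electronic energy; between the two lies a gap of 6.3 kcal/mol, the nitro member being the lower. The barriers in free energy are 23.7 kcal/mol for the nitro member and 30.4 kcal/mol for the isopropyl member, a gap of 6.7 kcal/mol with the nitro member as the lower. The change from electronic energy to free energy moves the nitro member's barrier by +14.1 kcal/mol and the isopropyl member's by +14.5 kcal/mol; the gap between the two, counted as the isopropyl member's barrier less the nitro member's, changes from +6.3 kcal/mol to +6.7 kcal/mol, by 0.4 kcal/mol. Taking the counted pairs of the class together, 124 pairs of 143 reactions, a single barrier moves by a median of 13.7 kcal/mol, the gap of a pair by a median of 0.5 kcal/mol, signs left aside; eight of ten gaps stay within 1.0 kcal/mol; where the gap is called in electronic energy, in 103 pairs, the order holds in free energy in 100, turns in none and is too close to call in 3; this pair is one of those counted. Should a further pair of this class come up, take the gap in electronic energy as the estimate of the gap in free energy, usually to within 1.0 kcal/mol; against a gap's 0.5 kcal/mol, a barrier's own median move is 13.7 kcal/mol: twice as much or more; none of these numbers says how accurate the harmonic treatment is. Worked on this pair: a move of 0.4 kcal/mol, within the allowance of 1.0 kcal/mol; and the order stands: the lower barrier is the nitro member's in electronic energy and in free energy.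

How often such an estimate holds was counted on some computed cases of the class; for further cases it may hold less often.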